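The forecaster judged one of the two molecules electron-rich and the other electron-poor. The reaction in question is `CC(=O)O/[CH:4]=[CH:8]/[CH:3]=[CH2:7].O=C[C:6](F)=[CH2:1]>>CC(=O)O[C@@H:4]1[CH:8]=[CH:3][CH2:7][C@:6](F)(C=O)[CH2:1]1`. As drawn, from left to right, this step is a Diels-Alder reaction. Partner A is `[CH2:7]=[CH:3]/[CH:8]=[CH:4]/OC(C)=O`, which bears C3, C4, C7 and C8, and partner B is `[CH2:1]=[C:6](F)C=O`, which bears C1 and C6.

What do the drawn structures demand? In partner A the chain runs C4, C8, C3, C7, with double bonds drawn at C4-C8 and C3-C7 and an ester oxygen on C4. In partner B, C6 carries fluorine and a formyl group, and C1 is a methylene end joined to C6 by a double bond. Two bonds form, C7-C6 and C4-C1, and they close a six-membered ring. C3-C8 rises to a double bond, and C7-C3, C8-C4 and C6-C1 drop to single bonds.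

How high should the barrier be? The forecaster reasoned that the ester group should raise the donor orbital of partner A. It thought that the fluorine and the carbonyl group should lower the acceptor orbital of partner B. It concluded that the gap between those orbitals should be small. From that gap it inferred a figure for the barrier.

Where should the two new bonds stand at the transition state? The forecaster mistakenly reasoned that the ester oxygen should make C4 the nucleophilic end of partner A, when in fact such a donor makes the far carbon, C7, the nucleophilic end. It argued that its position beta to the aldehyde carbonyl should make C1 the electrophilic end of partner B. It expected C4-C1 to be the shorter of the two forming bonds. It expected C7-C6 to be the longer one, at the carbon that carries fluorine and the aldehyde.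

And where on the path should the transition state lie? The forecaster reasoned that both forming bonds should still be long at that point. It thought that the diene should keep its conjugation there. It judged that the transition state should be early.

The calculation now takes over. It works with the endo transition state, in which the aldehyde carbonyl is s-cis to the C6-C1 double bond, and the reacting atoms form a ring of six atoms there. Does the path stop anywhere on the way? The path runs in one stage.

Now the height of the barrier. Unless something else is named, barriers are counted from the separated molecules and given in electronic energy, in the gas phase, at ωB97M-V/def2-TZVP//B3LYP-D3(BJ)/def2-SVP. One set of structures, the saddle point and the minima on both sides as optimised at B3LYP-D3(BJ)/def2-SVP, gives a barrier in electronic energy above the separated molecules in the gas phase of 9.3 kcal/mol at B3LYP-D3(BJ)/def2-SVP, 8.9 kcal/mol at B3LYP-D3(BJ)/6-31G(d), 15.7 kcal/mol at ωB97X-D/6-311+G(d,p), 17.5 kcal/mol at ωB97X-D/def2-TZVP and 16.3 kcal/mol at ωB97M-V/def2-TZVP. The blind forecast of 15.0 kcal/mol for the barrier in electronic energy above the separated molecules at ωB97M-V/def2-TZVP//B3LYP-D3(BJ)/def2-SVP in the gas phase proved 1.3 kcal/mol too low, which counts as a hit.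

Which pair of frontier orbitals stands closest in energy? Partner A enters with the HOMO of partner A at -6.2 eV at B3LYP-D3(BJ)/def2-SVP, and partner B with the LUMO of partner B at -2.3 eV at B3LYP-D3(BJ)/def2-SVP. The gap from the HOMO of partner B to the LUMO of partner A at B3LYP-D3(BJ)/def2-SVP, 6.5 eV, is larger than the gap from the HOMO of partner A to the LUMO of partner B at B3LYP-D3(BJ)/def2-SVP, 3.9 eV.

What energy separates the two ends of the step? The calculation assigns it a -49.0 kcal/mol reaction energy at ωB97M-V/def2-TZVP//B3LYP-D3(BJ)/def2-SVP in the gas phase, in electronic energy, between the separate, relaxed molecules of the two sides.

How long are the forming bonds at the saddle point? The optimised structure has C4-C1 at 2.09 Å at the transition state. The forecast of 2.12 Å for C4-C1 proved 0.03 Å too long, which counts as a hit. Its counterpart comes as C7-C6 at 2.41 Å. The forecast of 2.62 Å for C7-C6 proved 0.21 Å too long. In the product the calculation has C7-C6 at 1.55 Å at the product end of the path and C4-C1 at 1.53 Å.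

How much charge has moved between the partners at the saddle point? By bond order is meant the Wiberg bond order in the IAO basis, by charge the IAO charge, at B3LYP-D3(BJ)/def2-SVP. Partner A has given up 0.12 e of charge at the transition state, and partner B has taken up 0.12 e of charge at the transition state.

How far have the bonds come at the transition state? The saddle point has C4-C1 with a bond order of 0.43 at the transition state and C7-C6 with a bond order of 0.25. The old bonds of the chain stand at C3-C8 with a bond order of 1.39, C7-C3 with a bond order of 1.54 and C8-C4 with a bond order of 1.39. Within partner B the calculation has C6-C1 with a bond order of 1.41. C4-C1 stands at 43% of its change in bond order, and C7-C6 stands at 25% of its change in bond order. On average the two forming bonds stand at 34% of their change in bond order. The blind forecast that the transition state would be early holds: the transition state is early.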